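Two molecules meet here. In `C=C[C:3]#[N+:6][O-:2]`, the chain C3, N6, O2 has a formal positive charge on N6 and a formal negative charge on O2; C3 is triple-bonded to N6 and also bears a vinyl group. The alkene `[CH2:7]=[C:9](F)C(=O)OC` has two different ends: C9 bears a fluorine and an ester group, and C7 is a bare methylene. C3 and O2 must each take one alkene carbon, and a ring of five atoms closes from C3, N6, O2 and the two carbons of the alkene. On either path C3-N6 drops to a double bond and C7-C9 drops to a single bond.

The fork lies in which end goes where. On one path, `C=C[C:3]#[N+:6][O-:2].COC(=O)[C:9](F)=[CH2:7]>>C=C[C:3]1=[N:6][O:2][C@@:9](F)(C(=O)OC)[CH2:7]1`, C3-C7 forms and O2-C9 forms. This path goes by the name substituted carbon at oxygen and leads to `C=C[C:3]1=[N:6][O:2][C@@:9](F)(C(=O)OC)[CH2:7]1`, where C9 is bonded to O2 and to the ring methylene C7. On the other path, `C=C[C:3]#[N+:6][O-:2].COC(=O)[C:9](F)=[CH2:7]>>C=C[C:3]1=[N:6][O:2][CH2:7][C@:9]1(F)C(=O)OC`, C3-C9 forms and O2-C7 forms. This one goes by the name substituted carbon at carbon and leads to `C=C[C:3]1=[N:6][O:2][CH2:7][C@:9]1(F)C(=O)OC`, where C9 is bonded to C3 and the methylene C7 is bonded to O2.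

What would the structures alone lead one to expect? The forecaster mistook C3 for the nucleophilic end of the dipole and O2 for the electrophilic end; in a nitrile oxide the oxygen is the nucleophilic end and the carbon the electrophilic one. It reasoned that the ester group would polarize the double bond and leave C7 as the electron-poor carbon. The forecaster judged that the large frontier coefficient of the alkene would sit on C7 whichever way the fluorine acted. On that reading C3 should bond to C7, and O2 should bond to C9. The forecaster argued that the small oxygen O2 would accept the substituted carbon C9 readily, while C3 with its vinyl group should meet the fluorine and the ester group on the other path. The forecaster expected that the path with the substituted carbon at oxygen would have the lower barrier, because the two lines of reasoning would reinforce each other. It guessed a figure for the gap as well.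

Unless something else is named, an energy here is an electronic energy at ωB97M-V/def2-TZVP on geometries from B3LYP-D3(BJ)/def2-SVP in the gas phase, and a barrier is counted from the separated molecules. On the ordering of the two barriers, the blind forecast that the substituted carbon at oxygen path would have the lower barrier holds: the barrier in electronic energy above the separated molecules at ωB97M-V/def2-TZVP//B3LYP-D3(BJ)/def2-SVP in the gas phase on the substituted carbon at oxygen path, 11.0 kcal/mol, is lower than that on the substituted carbon at carbon path, 13.9 kcal/mol. The blind forecast of 3.0 kcal/mol for the gap by which the substituted carbon at oxygen path would lie below the other, both barriers taken in electronic energy above the separated molecules at ωB97M-V/def2-TZVP//B3LYP-D3(BJ)/def2-SVP in the gas phase, came out 0.1 kcal/mol too large, which counts as a hit.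

What do the two transition states look like? In each the ester carbonyl group is s-cis to the reacting C7-C9 double bond, and in each the reacting atoms form a ring of five atoms. Two bonds form on each path, and each gains bond order between the reactants and the product. Its share of that change at the saddle point is the measure used next. The bond orders are of Wiberg's kind, in the IAO basis, at B3LYP-D3(BJ)/def2-SVP. C3-C7 has made 31% of its change in bond order at the transition state of the substituted carbon at oxygen path, and O2-C9 has made 16% of its change in bond order. On average the two forming bonds stand at 23% of their change in bond order, and this saddle point has a synchronicity of 0.68 at the transition state of the substituted carbon at oxygen path. Turning to the other orientation, C3-C9 has made 30% of its change in bond order at the transition state of the substituted carbon at carbon path, and O2-C7 has made 31% of its change in bond order. On average the two forming bonds stand at 31% of their change in bond order, and this saddle point has a synchronicity of 0.98 at the transition state of the substituted carbon at carbon path.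

Now the two saddle points side by side. The transition state is early in both paths. The mean share of their change in bond order that the two forming bonds have made at the transition state of the substituted carbon at carbon path, 31%, is larger than that at the transition state of the substituted carbon at oxygen path, 23%. And the synchronicity? The synchronicity at the transition state of the substituted carbon at carbon path, 0.98, is larger than that at the transition state of the substituted carbon at oxygen path, 0.68.

The comparison of the two paths rests on their barriers. In the calculation, the substituted carbon at oxygen path is favoured over the substituted carbon at carbon path, of the paths computed, and the barrier in electronic energy above the separated molecules at ωB97M-V/def2-TZVP//B3LYP-D3(BJ)/def2-SVP in the gas phase of the substituted carbon at oxygen path lies 2.9 kcal/mol below that of the substituted carbon at carbon path. What of the two products? The reaction energy in electronic energy between the separate, relaxed molecules of the two sides at ωB97M-V/def2-TZVP//B3LYP-D3(BJ)/def2-SVP in the gas phase on the substituted carbon at oxygen path, -55.9 kcal/mol, is lower than that on the substituted carbon at carbon path, -46.7 kcal/mol. And the barriers at the level of the geometries themselves? The barrier in electronic energy above the separated molecules at B3LYP-D3(BJ)/def2-SVP in the gas phase on the substituted carbon at oxygen path, 5.8 kcal/mol, is lower than that on the substituted carbon at carbon path, 9.0 kcal/mol.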